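The forecaster's first thought concerned this drawing: `c1c(c(c2c(n1CC)cc(c(c2)F)N1CCN(CN2[c:3]3c(cc(Br)[cH:8][cH:2]3)C(=O)C2=O)CC1)=O)C(O)=O.[CH3:7]>>C(n1c2c(cc(F)c(N3CCN(CC3)CN3[C:3]4=C(C(=O)C3=O)C=C(Br)[CH:8][C@H:2]4[CH3:7])c2)c(=O)c(c1)C(O)=O)C`. In kind, the step is an attack of a small carbon radical at a carbon of a six-membered aromatic ring. The forecaster reasoned that C7 would attack C2 and that C2 would become tetrahedral. The ring should lose its aromatic character, and that loss was expected to be the main cost.

How high should the barrier be? The forecaster reasoned that the new carbon-carbon sigma bond should repay part of that cost. It expected the step to release energy. Spin in the new radical should be shared among C8, C3 and the ring carbon para to C2. The forecaster reasoned that the lactam nitrogen could offer some help to spin at C3. Its amide carbonyl group should reduce that donation. The forecaster judged the bromine and the distant quinolone unit to matter little. It concluded that C2 should be slightly easier to attack than a carbon of unsubstituted benzene. A free energy barrier should also include the lost translational and rotational entropy, because two species combine into one.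

How long should the forming bond be at the transition state? The forecaster reasoned that an energy-releasing step should have an early transition state. It expected C2-C7 to remain well beyond a normal single bond there. C2 should have only just begun to pyramidalise.

Now the calculation. From here on, the zero is the separate molecules, with gas-phase free energy (low modes after Grimme, 1 atm and 298 K). Both geometries and energies were taken from a neural network potential, OrbMol v2.

How high does the barrier lie? The step has a barrier that comes to 21.4 kcal/mol. The blind forecast of 15.0 kcal/mol for the barrier turned out 6.4 kcal/mol too low. The barrier rests on a single initial conformer.

What does the step yield in energy? It comes with a reaction energy that comes to -3.2 kcal/mol between the separate, relaxed molecules of the two sides.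

What happens to the ring around the attacked carbon? In the product C2 carries the methyl group and one hydrogen. One ring bond at this carbon shows a C8-C2 length of 1.39 Å at the path's reactant end, C8-C2 measuring 1.41 Å in the transition structure and C8-C2 measuring 1.51 Å at the path's product end. The other ring bond there shows a C2-C3 separation of 1.38 Å at the path's start, C2-C3 measuring 1.40 Å at the saddle and C2-C3 measuring 1.49 Å at the path's end.

That leaves the new bond. The product has C2-C7 of length 1.55 Å at the end of the path. The saddle point has a C2-C7 length of 2.23 Å at the transition state. The forecast of 2.28 Å for C2-C7 turned out 0.05 Å too long. The potential was fitted to ωB97M-V/def2-TZVPD. To agree with DFT on steps of this kind, the energy of the separated reactants was raised by four tenths of a kcal/mol.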